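`C[Se:1]c1c(F)c(F)c(F)c(F)c1F.FC(F)(F)[C:9](=[O:2])[O:5][OH:6]`

Take nothing here on trust, and begin with the drawing. Se1 carries a methyl group and a benzene ring with five fluorine atoms on it. The partner is a peracid: O6 bears H6 and is bonded to O5, O5 sits on C9, and C9 holds the doubly bonded O2 and a trifluoromethyl group. The reaction as drawn is `C[Se:1]c1c(F)c(F)c(F)c(F)c1F.FC(F)(F)[C:9](=[O:2])[O:5][OH:6]>>C[Se@:1](c1c(F)c(F)c(F)c(F)c1F)=[O:6].FC(F)(F)[C:9]([OH:2])=[O:5]`. The step drawn here, read from left to right, is an oxidation of a selenide to the selenoxide by a peracid.

Check the labels, not the names. Se1-O6 forms and H6-O2 forms; O6-H6 and O6-O5 break. C9-O2 drops to a single bond and O5-C9 rises to a double bond. The oxygen that ends up on Se1 is therefore O6, the one that bore H6, and H6 lands on O2, the oxygen that was doubly bonded to C9. The drawing names the bonds; the calculation must supply the sequence and the cost. The setting, unless another is named: electronic energy, B3LYP-D3(BJ)/def2-SVP, the gas phase, with a barrier measured from the complex of the two partners. By bond order is meant the Wiberg bond order in the IAO basis, by charge the IAO charge.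

Begin with O6, which has three of the changing bonds on it. How far does it stand from Se1, and how tightly does it hold H6 and O5 near the start of the stretch? In the calculation, once 2% of the stretch of the path in which the bonds change lies behind, the electronic energy at B3LYP-D3(BJ)/def2-SVP in the gas phase has come to 6.5 kcal/mol above the complex of the two partners; Se1-O6 measures 2.69 Å (bond order 0.07), H6-O2 measures 1.89 Å (0.06), O6-H6 measures 0.99 Å (0.77), O6-O5 measures 1.46 Å (0.91).

Where does the transition state lie? 38% of the stretch of the path in which the bonds change lies before the transition state. Early or late, then, by the bond orders? Early or late is judged here by the bond orders: on average the four forming and breaking bonds have come 24% of their way at the transition state (early under 40%, late over 60%), which makes it early; the place on the way, in per cent of the stretch, is a second measure. How high does it stand? The climb comes out as an 11.2 kcal/mol barrier in electronic energy above the complex of the two partners at B3LYP-D3(BJ)/def2-SVP in the gas phase. Beside it stands a 17.4 kcal/mol barrier in electronic energy above the complex of the two partners at ωB97M-V/def2-TZVP//B3LYP-D3(BJ)/def2-SVP in the gas phase.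

The path runs in one stage. Do the two bonds at O6 that break change together or one after the other? Along the path O6-H6 lags behind O6-O5. And the two bonds being made, Se1-O6 and H6-O2? Along the path Se1-O6 changes before H6-O2. And the two that carry H6 across, H6-O2 and O6-H6? Along the path H6-O2 and O6-H6 change together. Which of O6-O5 and O6-H6 has gone further at the saddle point itself? O6-O5 is further along than O6-H6 at the transition state.

Trust only the distances at H6: where does it stand between O6 and O2 near the close of the stretch? On the computed path, once 99% of the stretch of the path in which the bonds change lies behind, the electronic energy at B3LYP-D3(BJ)/def2-SVP in the gas phase has come to 10.0 kcal/mol below the complex of the two partners; Se1-O6 measures 1.75 Å (bond order 1.06), H6-O2 measures 1.12 Å (0.58), O6-H6 measures 1.44 Å (0.27), O6-O5 measures 2.38 Å (0.03). At 99% of that stretch the path is not yet at its end: the energy there lies 27.5 kcal/mol above the minimum at the product end of the path. The calculation gives a -37.5 kcal/mol reaction energy in electronic energy between the minima at the two ends of the path at B3LYP-D3(BJ)/def2-SVP in the gas phase.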